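How high is the barrier for the saturated ring of this molecule to leave its resting shape? Here is the drawing: `c1nccc(-c2[c:3]([CH:11]3[CH2:5][CH2:8][N:1]([CH2:9][CH2:2]3)[S:10](=O)([NH2:7])=O)[nH][n:6]c2-c2ccc(cc2)Cl)c1`. The source of both geometries and energies is a neural network potential, OrbMol v2. The ring runs from N1 through C8, C5, C11, C2 and C9 back to N1, and all of these atoms take part in the motion. N1 carries the sulfonyl sulfur S10, S10 carries N7, and N7 bears H7. Across the ring, C11 carries C3, a carbon of a pyrazole ring; that ring also holds N6, a pyridine ring and a chlorophenyl ring. The step is a piperidine ring passing out of its chair. The drawing leaves several things open. Where does C3 stand on the ring? C3 on C11 is axial in the starting chair. What shape does the ring reach? From the chair the ring goes over to a twist-boat. The potential was trained to match ωB97M-V with def2-TZVPD. Does N1 stay pyramidal as the ring folds? The angle sum at N1 goes from about 345° in the chair to 354° at the top and to about 355° in the twist-boat. How deep is the pucker along the way? At the top the total pucker of the ring comes to 0.56 Å; it is 0.57 Å in the chair and 0.79 Å in the twist-boat. Does H7 find N6 on the pyrazole ring? H7···N6 goes from 6.2 Å through 2.9 Å at the top to 2.3 Å. S10-N1 turns as well on the way. What does the trip cost? The measure is gas-phase electronic energy, from the first minimum, save where noted. The path crosses a saddle point 6.6 kcal/mol above the start in electronic energy and carries a free energy barrier of 7.4 kcal/mol at 298 K (low modes after Grimme). One initial conformer underlies the barrier. Counted from the start, the final form is 1.8 kcal/mol higher in electronic energy. In free energy at 298 K, the end minus the start is 2.4 kcal/mol. The ring in the twist-boat faces a return barrier of 4.8 kcal/mol in electronic energy. Does the ring go on to the other chair? The inverted chair lies beyond this step and was not computed. Whether this chair is the lower of the two was not computed.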